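`Br[c:7]1[cH:4][cH:3]o[cH:8]1.COC(=O)[C:9](F)=[CH2:1]`

The bonds to look at are C3-C9, C8-C1 and C9-C1, in `Br[c:7]1[cH:4][cH:3]o[cH:8]1.COC(=O)[C:9](F)=[CH2:1]>>COC(=O)[C@:9]1(F)[C@@H:3]2O[C@@H:8]([C:7](Br)=[CH:4]2)[CH2:1]1`.

As drawn, from left to right, this step is a Diels-Alder reaction.

What are the two partners? The diene `Br[c:7]1[cH:4][cH:3]o[cH:8]1` is a five-membered ring of C3, C4, C7, C8 and one oxygen, drawn with double bonds C3-C4 and C7-C8. The oxygen joins C3 and C8, bromine sits on C7, and C3, C4 and C8 each carry one hydrogen. The dienophile `[CH2:1]=[C:9](F)C(=O)OC` has the double bond C9-C1: C9 bears fluorine and the methoxycarbonyl group, and C1 is a methylene end.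

Which bonds change? C3-C9 forms and C8-C1 forms. No bond breaks as drawn. C9-C1 drops to a single bond, C3-C4 drops to a single bond, C7-C8 drops to a single bond, and C4-C7 rises to a double bond.

What is new in the product? `COC(=O)[C@@:9]1(F)[CH2:1][C@H:8]2O[C@@H:3]1[CH:4]=[C:7]2Br` has a six-membered carbon ring of C3, C4, C7, C8, C1 and C9, spanned by the oxygen between C3 and C8. C9 now bears fluorine, the methoxycarbonyl group, C1 and C3.

What shape does the saddle point have? It is exo, with the ester carbonyl group s-cis to the C9-C1 double bond, and its reacting atoms form a ring of six atoms.

B3LYP-D3(BJ)/def2-SVP for energies, geometries and harmonic frequencies alike, ideal gases at 298.15 K and 1 atm each; in this class two molecules meet at the saddle point, and barriers count from the separated molecules.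

From electronic to Gibbs free energy a barrier adds three changes: zero-point energy, thermal enthalpy, and entropy times minus the temperature.

The electronic barrier of this step, 14.1 kcal/mol, becomes 28.3 kcal/mol in free energy: the correction amounts to +14.2 kcal/mol.

Two molecules become one unit at the saddle point, so free motion turns into vibration: the entropy term alone comes to +13.6 kcal/mol.

3,917 steps of the class are counted: their median correction is +15.0 kcal/mol, and four of five run from +14.2 kcal/mol to +15.8 kcal/mol; this step's correction lies at the lower end of that range.

For a further step of the class: its electronic barrier plus 15.0 kcal/mol, margin 0.8 kcal/mol: enough in at least four of five counted steps.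

Applied here the rule yields 29.1 kcal/mol, the calculation 28.3 kcal/mol; that leaves 0.8 kcal/mol, which is inside the margin.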